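A: Read the drawing first. In `C[Si](C)(C)C/[CH:7]=[CH:5]/[O:6][CH2:1][CH:3]=[CH2:8]` the trimethylsilylmethyl group stands on C7, and C7 is doubly bonded to C5. C5 carries the oxygen O6. O6 is joined to C1, a methylene carbon. C1 is joined to C3, and a double bond links C3 to the methylene end C8.

B: What else sits on those six atoms?

A: Only hydrogen. The one substituent on the chain of six is the group on C7, and its silicon stands one carbon away from C7.

B: Which bonds change?

A: C7-C8 forms and O6-C1 breaks. C5-O6 rises to a double bond and C1-C3 rises to a double bond. C7-C5 drops to a single bond and C3-C8 drops to a single bond. The new carbon-carbon bond joins the substituted carbon C7 to the methylene end C8, so the group stands right on a reacting atom.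

B: And what comes out at the other side?

A: The drawn product is `[CH2:1]=[CH:3][CH2:8][C@@H:7]([CH:5]=[O:6])C[Si](C)(C)C`. C5 and O6 become the aldehyde group. C7 then carries that aldehyde group, the trimethylsilylmethyl group and the allyl chain.

B: Where do the two paths part, with the same bonds changing on both?

A: By name alone. Both run `C[Si](C)(C)C/[CH:7]=[CH:5]/[O:6][CH2:1][CH:3]=[CH2:8]>>C[Si](C)(C)C[C@@H:7]([CH2:8][CH:3]=[CH2:1])[CH:5]=[O:6]`. At the transition state the reacting atoms form a ring of six atoms: a chair on one path, a boat on the other.

B: What would one expect from the structures?

A: The forecaster reasoned that the six atoms could stagger in a chair with the partial bonds in good overlap. It argued that the two three-atom fragments would be eclipsed in the boat. The forecaster thought that the silyl group would act on both paths in much the same way. The forecaster expected that the chair path would have the lower barrier. It guessed a figure for the gap as well.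

The level is ωB97M-V/def2-TZVP//B3LYP-D3(BJ)/def2-SVP in the gas phase and the energies are given in electronic energy, unless something else is named; a barrier is counted from the reactant at its lowest located minimum. On the barriers, the blind forecast that the chair path would have the lower barrier holds: the barrier in electronic energy above the reactant at its lowest located minimum at ωB97M-V/def2-TZVP//B3LYP-D3(BJ)/def2-SVP in the gas phase on the boat path, 36.4 kcal/mol, is higher than that on the chair path, 30.9 kcal/mol. The blind forecast of 5.0 kcal/mol for the gap by which the chair path would lie below the other, both barriers taken in electronic energy above the reactant at its lowest located minimum at ωB97M-V/def2-TZVP//B3LYP-D3(BJ)/def2-SVP in the gas phase, came out 0.5 kcal/mol too small, which counts as a hit.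

B: Where does that leave the two paths?

A: The barrier in electronic energy above the reactant at its lowest located minimum at ωB97M-V/def2-TZVP//B3LYP-D3(BJ)/def2-SVP in the gas phase of the boat path lies 5.5 kcal/mol above that of the chair path, and the chair path is favoured over the boat path, of the paths computed.

B: Now the transition states. What sets them apart?

A: By bond order is meant the Wiberg bond order in the IAO basis, by charge the IAO charge, at B3LYP-D3(BJ)/def2-SVP. Begin with the carbon-oxygen bond that breaks. O6-C1 stands at 54% of its change in bond order at the chair transition state, and O6-C1 is further along than C7-C8 at the chair transition state.

B: And the boat?

A: O6-C1 stands at 60% of its change in bond order at the boat transition state, and at the boat transition state, O6-C1 is further along than C7-C8.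

B: Set those two shares side by side.

A: The share of its change in bond order that O6-C1 has made at the chair transition state, 54%, is smaller than that at the boat transition state, 60%.

B: What of the forming bond C7-C8 and the charges?

A: The two paths are about the same in the share of its change in bond order that C7-C8 has made, the charge on C7, the charge on O6, the charge on C1 and the charge on C8, all at the transition state.

B: Where do the transition states stand along the paths?

A: The transition state is central in both paths.

B: Both paths share one drawn product. What do the two sides come to in energy?

A: The reaction energy in electronic energy between the separate, relaxed molecules of the two sides at ωB97M-V/def2-TZVP//B3LYP-D3(BJ)/def2-SVP in the gas phase on the chair path, -16.8 kcal/mol, and that on the boat path, -16.9 kcal/mol, are about the same.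

B: And at the level used for the geometries?

A: The barrier in electronic energy above the reactant at its lowest located minimum at B3LYP-D3(BJ)/def2-SVP in the gas phase on the chair path, 25.3 kcal/mol, is lower than that on the boat path, 29.4 kcal/mol.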